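The ring in which the bonds change has five atoms at the saddle point of `C=C[C:5]#[N+:3][O-:4].COC(=O)C1=CC(=O)[CH:6]=[CH:1]C1=O>>C=C[C:5]1=[N:3][O:4][C@H:6]2C(=O)C=C(C(=O)OC)C(=O)[C@@H:1]12`: C5, N3 and O4 from one partner, C6 and C1 from the other.

What does each partner bring to that ring? `C=C[C:5]#[N+:3][O-:4]` brings an unbranched chain of three atoms. As drawn, C5 is joined by a triple bond to N3, and N3 by a single bond to O4. N3 bears a formal plus charge, O4 bears a formal minus charge, and a vinyl group stands on C5. That vinyl group is drawn the same on both sides of the reaction. `COC(=O)C1=CC(=O)C=CC1=O` brings one double bond of a six-membered carbon ring.

Which of the ring's double bonds is it? The ring holds two carbonyl groups and two carbon-carbon double bonds, and one of these double bonds bears the ester group. That double bond is drawn unchanged in `C=C[C:5]1=[N:3][O:4][C@H:6]2C(=O)C=C(C(=O)OC)C(=O)[C@@H:1]12`. The other one, C1-C6, has a hydrogen on each carbon, and it is the bond that reacts. C1 and C6 each stand next to a ring carbonyl group.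

Which way round do the partners join? C5-C1 forms, and O4-C6 forms. The carbon end of the chain goes to C1, whose neighbouring carbonyl group is bonded to the ester-bearing carbon. The oxygen end goes to C6, whose neighbouring carbonyl group is bonded to the hydrogen-bearing end of the other double bond.

What becomes of the bonds already there? C1-C6 drops to a single bond, and the two rings of the product share it. C5-N3 goes from a triple bond to a double bond. The product as drawn carries formal charges on neither N3 nor O4, and C1 and C6 each keep their hydrogen. Both new bonds belong to the same step.

How high is the saddle point of that step?

Each number in a solvent rests on single points at the gas-phase geometries, in electronic energy at B3LYP-D3(BJ)/def2-SVP, and is set against the gas phase; the barrier is counted from the complex of the two partners; up to 0.5 kcal/mol counts as about the same. The calculation gives this step a barrier of 14.9 kcal/mol in the gas phase.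

With the conductor-like model, acetonitrile lowers the barrier by 0.3 kcal/mol; toluene lowers it by 0.2 kcal/mol: both count as about the same as in the gas phase. With SMD, acetonitrile lowers the barrier by 0.2 kcal/mol; toluene raises it by 0.2 kcal/mol: both count as about the same as in the gas phase. For each solvent the two continuum models, the conductor-like one and SMD, give barriers within 0.5 kcal/mol of each other.

Charges are IAO charges. The labelled atoms are, as drawn, C5, N3 and O4 of the three-atom chain and C1 and C6 of the ring double bond: at them C5-C1 and O4-C6 form, C5-N3 goes from a triple bond to a double bond, and C1-C6 drops to a single bond. The labelled atoms bear 0.12 e less charge, whatever its sign, at the transition state than at the reactant end of the path. Of every 100 steps computed alike whose labelled atoms bear over 0.10 e less charge, signs aside, at the transition state, acetonitrile in the conductor-like model lowers the barrier in 31, leaves it about the same in 36 and raises it in 33: this step is one of the 36 with about the same barrier; in SMD acetonitrile leaves this step's barrier about the same.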